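Let us start with what you can read off the drawing: which groups sit on the reacting atoms, and which sit next to them. Here is the reaction as drawn: `C1C[N+:3]([O-:1])=[CH:5]C1.COC(=O)[C:6](C(F)(F)F)=[O:9]>>COC(=O)[C@@:6]1(C(F)(F)F)[O:1][N:3]2CCC[C@@H:5]2[O:9]1`. The left-hand partner is a five-membered ring. In that ring N3 carries a positive formal charge and a double bond to C5, and O1 hangs on N3 with the negative formal charge. What else does C5 carry? One hydrogen, and a methylene group of the ring. N3 has a methylene group of the ring as its other neighbour. Now turn to the right-hand partner, `COC(=O)[C:6](=[O:9])C(F)(F)F`. C6 is double-bonded to O9, and C6 carries a trifluoromethyl group and a methoxycarbonyl group.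

As drawn, from left to right, this step is a 1,3-dipolar cycloaddition of a nitrone to a carbonyl group.

Which bonds must change? C5-O9 forms and O1-C6 forms. C5-N3 drops to a single bond, and O9-C6 drops to a single bond. In the product as drawn, O1 links N3 to C6 and O9 links C5 to C6, so a new ring closes through these atoms, and no formal charge remains. C6 now holds O1, O9 and its two groups.

You need two conventions for what comes next. Barriers are counted from the complex of the two partners; unless something else is named they are given in electronic energy, in the gas phase, at B3LYP-D3(BJ)/def2-SVP. The bond orders are of Wiberg's kind, in the IAO basis. The path has a single stage.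

Now keep your eye on C5-O9 and O1-C6 as you walk along the path from the reactant end. How far apart are those atoms, what bond order does each pair show, and what does it cost you? At 50% of the stretch of the path in which the bonds change the electronic energy at B3LYP-D3(BJ)/def2-SVP in the gas phase is 8.0 kcal/mol above the complex of the two partners, with C5-O9 at 2.02 Å (bond order 0.29), O1-C6 at 1.81 Å (0.48).

Where does the transition state lie? The transition state comes at 59% of the stretch of the path in which the bonds change, and judged by how far the bond changes have come, the transition state is central. How high is it, then? The calculation gives a barrier of 8.5 kcal/mol in electronic energy above the complex of the two partners at B3LYP-D3(BJ)/def2-SVP in the gas phase. Beside that figure stands a barrier of 5.6 kcal/mol in electronic energy above the complex of the two partners at ωB97M-V/def2-TZVP//B3LYP-D3(BJ)/def2-SVP in the gas phase.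

Look again at C5-O9 and O1-C6. At 75% of the stretch of the path in which the bonds change the electronic energy at B3LYP-D3(BJ)/def2-SVP in the gas phase is 6.0 kcal/mol above the complex of the two partners, with C5-O9 at 1.77 Å (bond order 0.57), O1-C6 at 1.60 Å (0.73). At 75% of that stretch the path is not yet at its end: the energy there lies 11.8 kcal/mol above the minimum at the product end of the path. The step as a whole has a reaction energy in electronic energy between the minima at the two ends of the path at B3LYP-D3(BJ)/def2-SVP in the gas phase that comes to -5.8 kcal/mol. For steps of this kind the more reliable ωB97M-V/def2-TZVP puts the reaction energy about 7 kcal/mol lower than B3LYP-D3(BJ)/def2-SVP does, which would make it about -13 kcal/mol for this step.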